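How high is the barrier of the step `Clc1ccccc1[C:1]1=[CH:7][CH:6]=[CH:2][CH2:8][S:5]1>>Clc1ccccc1[C:1](/[CH:7]=[CH:6]\[CH:2]=[CH2:8])=[S:5]`, and how far does that number differ from level to level on one set of structures?

One bond breaks, S5-C8, and no bond forms between atoms that were apart. The reactant is a six-membered ring of five carbons and one sulfur, with the chlorophenyl group on C1 and a methylene group at C8. In the drawn product, S5-C1 rises to a double bond, C8-C2 rises to a double bond and C6-C7 rises to a double bond, while C2-C6 drops to a single bond and C7-C1 drops to a single bond. C8 ends as a methylene end of the chain, and C1 ends as the carbon of the thiocarbonyl group.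

The step drawn here, read from left to right, is a six-electron ring opening of a 2H-thiopyran, in which the bond from sulfur to the saturated ring carbon breaks, to an open-chain thiocarbonyl compound with a cis middle double bond.

The saddle point and the minima on both sides were optimised at B3LYP-D3(BJ)/def2-SVP in gas phase, and each other level here is a single point on those structures. Two questions stand open. How high is the barrier at the level of the geometry? What does each other level give for the barrier and the reaction energy, and what is the shift in the barrier?

For the answer, read every energy as electronic energy at B3LYP-D3(BJ)/def2-SVP in the gas phase unless the sentence names something else, and every barrier as measured from the reactant at its lowest located minimum. The calculation starts from a 26.1 kcal/mol barrier in electronic energy above the reactant at its lowest located minimum at B3LYP-D3(BJ)/def2-SVP in the gas phase. For the step as a whole it finds a reaction energy in electronic energy between the reactant and the product, each at its lowest located minimum at B3LYP-D3(BJ)/def2-SVP in the gas phase that comes to 14.6 kcal/mol.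

Now the single points, taken one functional after another on a shared basis set, and then one basis set after another. The structures stay untouched throughout, and each new entry is an energy evaluated on them.

The opening entry is a 31.0 kcal/mol barrier in electronic energy above the reactant at its lowest located minimum at M06-2X/6-311+G(d,p)//B3LYP-D3(BJ)/def2-SVP in the gas phase. Beside it stands a reaction energy in electronic energy between the reactant and the product, each at its lowest located minimum at M06-2X/6-311+G(d,p)//B3LYP-D3(BJ)/def2-SVP in the gas phase that comes to 16.9 kcal/mol. As for the shift, from B3LYP-D3(BJ)/def2-SVP to M06-2X/6-311+G(d,p)//B3LYP-D3(BJ)/def2-SVP the barrier, counted from the reactant at its lowest located minimum, rises by 4.9 kcal/mol; both barriers are in electronic energy in the gas phase.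

Another functional on that basis set brings a 31.0 kcal/mol barrier in electronic energy above the reactant at its lowest located minimum at ωB97X-D/6-311+G(d,p)//B3LYP-D3(BJ)/def2-SVP in the gas phase. The ring and the open chain are then separated by a reaction energy in electronic energy between the reactant and the product, each at its lowest located minimum at ωB97X-D/6-311+G(d,p)//B3LYP-D3(BJ)/def2-SVP in the gas phase that comes to 16.4 kcal/mol. Its shift reads in the same form: from B3LYP-D3(BJ)/def2-SVP to ωB97X-D/6-311+G(d,p)//B3LYP-D3(BJ)/def2-SVP the barrier, counted from the reactant at its lowest located minimum, rises by 4.9 kcal/mol; both barriers are in electronic energy in the gas phase.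

Keeping that functional and changing the basis set, the calculation arrives at a 32.6 kcal/mol barrier in electronic energy above the reactant at its lowest located minimum at ωB97X-D/def2-TZVP//B3LYP-D3(BJ)/def2-SVP in the gas phase. The overall step carries a reaction energy in electronic energy between the reactant and the product, each at its lowest located minimum at ωB97X-D/def2-TZVP//B3LYP-D3(BJ)/def2-SVP in the gas phase that comes to 18.2 kcal/mol. Against the starting level, from B3LYP-D3(BJ)/def2-SVP to ωB97X-D/def2-TZVP//B3LYP-D3(BJ)/def2-SVP the barrier, counted from the reactant at its lowest located minimum, rises by 6.5 kcal/mol; both barriers are in electronic energy in the gas phase.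

One further functional remains on this second basis set, with a 33.2 kcal/mol barrier in electronic energy above the reactant at its lowest located minimum at ωB97M-V/def2-TZVP//B3LYP-D3(BJ)/def2-SVP in the gas phase. The ring opening there has a reaction energy in electronic energy between the reactant and the product, each at its lowest located minimum at ωB97M-V/def2-TZVP//B3LYP-D3(BJ)/def2-SVP in the gas phase that comes to 19.3 kcal/mol. The last shift completes the answer: from B3LYP-D3(BJ)/def2-SVP to ωB97M-V/def2-TZVP//B3LYP-D3(BJ)/def2-SVP the barrier, counted from the reactant at its lowest located minimum, rises by 7.1 kcal/mol; both barriers are in electronic energy in the gas phase.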